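`CN1[CH2:1][C:2]([Si](C)(C)C)=[C:8](C)[CH2:4]1>>Cn1[cH:1][c:2]([Si](C)(C)C)[c:8](C)[cH:4]1.[H][H]`

`CC(C)[C:2]1=[C:8](C)[CH2:4]N(C)[CH2:1]1>>CC(C)[c:2]1[c:8](C)[cH:4]n(C)[cH:1]1.[H][H]`

Each of the two reactions drawn here, read from left to right, is a loss of dihydrogen from a five-membered ring (a 1,4-elimination across the ring).

The trimethylsilyl member and the isopropyl member start from the same kind of ring: five atoms, with the nitrogen joined to the methylene carbons C1 and C4, and the double bond C2-C8 closing the ring between them. In both, the nitrogen carries a methyl group and C8 carries a methyl group. The reacting bonds are also the same in both members: H1-C1 and C4-H4 break, and H1-H4 forms. C1 and C4 each keep their other hydrogen. Drawing the new ring with alternating bonds, C1-C2 and C8-C4 rise to double bonds and C2-C8 drops to a single bond.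

The one change is the group on C2: a trimethylsilyl group, bound through silicon, in the trimethylsilyl member, and an isopropyl group, bound through its central carbon, in the isopropyl member. C2 holds no hydrogen. It is bonded directly to C1, one of the two carbons that give up a hydrogen, and to C8, the neighbour of C4, the other such carbon. The products are dihydrogen and a pyrrole that keeps both methyl groups and the group on C2.

The two barriers have the same kind of zero: the reactant at its lowest located minimum; both kinds of energy are computed on one set of geometries, optimised at B3LYP-D3(BJ)/def2-SVP, with the harmonic frequencies from there; no lower barrier is named where the two lie within 1.0 kcal/mol; all barriers here come from one level, B3LYP-D3(BJ)/def2-SVP, in the gas phase; 298.15 K and 1 atm, ideal gas, are the conditions of the free energies.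

The barriers in electronic energy are 44.8 kcal/mol for the trimethylsilyl member and 46.3 kcal/mol for the isopropyl member, a gap of 1.5 kcal/mol with the trimethylsilyl member as the lower.

In free energy the calculation gives 40.5 kcal/mol for the trimethylsilyl member and 41.8 kcal/mol for the isopropyl member; between the two lies a gap of 1.3 kcal/mol, the trimethylsilyl member being the lower.

Between electronic energy and free energy the two barriers move by -4.3 kcal/mol (the trimethylsilyl member) and -4.5 kcal/mol (the isopropyl member); taken as the isopropyl member's barrier less the trimethylsilyl member's, the gap is +1.5 kcal/mol in electronic energy and +1.3 kcal/mol in free energy, a move of 0.2 kcal/mol.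

Among 245 counted pairs that 213 reactions of the class form, a single barrier moves by a median of 4.0 kcal/mol, the gap of a pair by a median of 0.3 kcal/mol, signs left aside; eight of ten gaps stay within 0.6 kcal/mol; among the 72 pairs with a called gap in electronic energy the order is the same in free energy for 52, the other way round for none and too close to call for 20; the count takes in this pair too.

Turning to a further pair of the class, take the gap in electronic energy as the estimate of the gap in free energy, usually to within 0.6 kcal/mol; against a gap's 0.3 kcal/mol, a barrier's own median move is 4.0 kcal/mol: twice as much or more; these numbers are on the change of the kind of energy alone, not on how true the harmonic treatment is.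

With 0.2 kcal/mol, the move of this pair's gap lies within the allowance of 0.6 kcal/mol; the trimethylsilyl member has the lower barrier in electronic energy and in free energy alike: the order holds.

How often such an estimate holds was counted on some computed cases of the class; for further cases it may hold less often.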